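Start with nothing but the drawing: `O=[C:11]1[O:3][C@H:5]2[CH:4]=[CH:2][C@:7]1(Cl)[C:8](C1CC1)=[CH:9]2>>O=[C:11]=[O:3].Cl[c:7]1[cH:2][cH:4][cH:5][cH:9][c:8]1C1CC1`. C7 carries the chlorine atom and is bonded to the carbonyl carbon C11, and its neighbour C8 carries the cyclopropyl group. At the other bridgehead, C5 carries one hydrogen and is bonded to the ring oxygen O3. Three bridges run between C5 and C7: O3 with C11, C4 with C2, and C9 with C8. What must change can be read off as well. C7-C11 breaks and C5-O3 breaks. C11 leaves with both its oxygens, and the six carbons that stay behind make one ring, with the chlorine and the cyclopropyl group on neighbouring atoms.

As drawn, from left to right, this step is a retro-Diels-Alder loss of carbon dioxide from the bicyclic adduct of a 2-pyrone and an alkyne.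

The drawing tells what happens and nothing of what it costs. The saddle point and the minima on both sides were optimised at B3LYP-D3(BJ)/def2-SVP in the gas phase, and every other level named here is a single point on those geometries. How high is the barrier at the level of the geometry? What does each other level give for these structures? The level is B3LYP-D3(BJ)/def2-SVP in the gas phase and the energies are given in electronic energy, unless something else is named; a barrier is counted from the reactant at its lowest located minimum. For this step, the calculation arrives at a barrier of 13.0 kcal/mol above the reactant at its lowest located minimum, in electronic energy at B3LYP-D3(BJ)/def2-SVP in the gas phase.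

How much of that number belongs to the level? Three checks are open. The first keeps the basis set of the geometry's level, and it yields a barrier of 13.5 kcal/mol above the reactant at its lowest located minimum, in electronic energy at B3LYP/def2-SVP//B3LYP-D3(BJ)/def2-SVP in the gas phase. The second check changes the basis set. Its result is a barrier of 11.4 kcal/mol above the reactant at its lowest located minimum, in electronic energy at B3LYP-D3(BJ)/def2-TZVP//B3LYP-D3(BJ)/def2-SVP in the gas phase. The third differs in functional and basis set alike. From it comes a barrier of 19.0 kcal/mol above the reactant at its lowest located minimum, in electronic energy at M06-2X/6-31G(d)//B3LYP-D3(BJ)/def2-SVP in the gas phase.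

A barrier leaves the other end of the path open. Where do carbon dioxide and the substituted ring stand against the reactant? The level of the geometry returns a reaction energy between the separate, relaxed molecules of the two sides, in electronic energy at B3LYP-D3(BJ)/def2-SVP in the gas phase that comes to -50.3 kcal/mol. The first check returns a reaction energy between the separate, relaxed molecules of the two sides, in electronic energy at B3LYP/def2-SVP//B3LYP-D3(BJ)/def2-SVP in the gas phase that comes to -56.6 kcal/mol. The second brings a reaction energy between the separate, relaxed molecules of the two sides, in electronic energy at B3LYP-D3(BJ)/def2-TZVP//B3LYP-D3(BJ)/def2-SVP in the gas phase that comes to -55.9 kcal/mol. The third brings a reaction energy between the separate, relaxed molecules of the two sides, in electronic energy at M06-2X/6-31G(d)//B3LYP-D3(BJ)/def2-SVP in the gas phase that comes to -43.8 kcal/mol.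

One question remains for the barrier: how large is each difference from the geometry's own level, and in which direction? Take the checks in the order already used. Set against B3LYP-D3(BJ)/def2-SVP, B3LYP/def2-SVP//B3LYP-D3(BJ)/def2-SVP moves the barrier, counted from the reactant at its lowest located minimum, by 0.5 kcal/mol, which counts as about the same, both in electronic energy in the gas phase. For the second check, set against B3LYP-D3(BJ)/def2-SVP, B3LYP-D3(BJ)/def2-TZVP//B3LYP-D3(BJ)/def2-SVP lowers the barrier, counted from the reactant at its lowest located minimum, by 1.6 kcal/mol, both in electronic energy in the gas phase. And for the third, set against B3LYP-D3(BJ)/def2-SVP, M06-2X/6-31G(d)//B3LYP-D3(BJ)/def2-SVP raises the barrier, counted from the reactant at its lowest located minimum, by 6.0 kcal/mol, both in electronic energy in the gas phase. Outside that comparison, ωB97M-V/def2-TZVP, which benchmarks usually find more accurate, gives this step a barrier of 17.8 kcal/mol and a reaction energy of -46.4 kcal/mol on the same geometries.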